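`C/[N+:4]([O-:3])=[CH:7]/C1CC1.C[C:5]#[C:1]Br`

Let us draw the ring in which everything happens: C7, N4, O3, C5, C1, and back to C7. Five atoms, three of them from one partner and two from the other. The three-atom partner is `C/[N+:4]([O-:3])=[CH:7]/C1CC1`, where C7 is doubly bonded to N4, N4 carries the formal positive charge and a methyl group, O3 carries the formal negative charge, and a cyclopropyl ring hangs on C7. The two-atom partner is `C[C:5]#[C:1]Br`, a triple bond with a methyl group on C5 and bromine on C1. The product we are heading for is `C[N:4]1[O:3][C:5](C)=[C:1](Br)[C@H:7]1C1CC1`.

Now we read off the bonds. C7-C1 forms and O3-C5 forms, and so the five-membered ring of the product closes. C7-N4 drops to a single bond. C1-C5, drawn triple at the start, is drawn double in the product. The formal charges on N4 and O3 are gone in the product. Bromine ends up on the ring carbon next to the one that bears the cyclopropyl group, and the methyl group on the carbon next to O3.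

What do we want to know? How high is the climb? Where on the path does the transition state lie? And how do the two new bonds stand at the points we visit?

Two conventions go on the board before we walk. For the bonds, charges are IAO charges and bond orders are Wiberg bond orders in the IAO basis. For the energies, unless something else is named, an energy here is an electronic energy at B3LYP-D3(BJ)/def2-SVP in the gas phase, and a barrier is counted from the complex of the two partners.

We start near the reactant end and look at the two gaps that have to close, carbon to carbon on one side of the ring and oxygen to carbon on the other. In the calculation, at 24% of the stretch of the path in which the bonds change the electronic energy at B3LYP-D3(BJ)/def2-SVP in the gas phase is 15.0 kcal/mol above the complex of the two partners, with C7-C1 at 2.42 Å (bond order 0.16), O3-C5 at 2.30 Å (0.16).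

Next we ask for the top of the profile. The computed path shows a barrier in electronic energy above the complex of the two partners at B3LYP-D3(BJ)/def2-SVP in the gas phase that comes to 16.9 kcal/mol. On the same geometries, a second functional yields a barrier in electronic energy above the complex of the two partners at ωB97M-V/def2-TZVP//B3LYP-D3(BJ)/def2-SVP in the gas phase that comes to 19.3 kcal/mol.

Where is that top? We find that the transition state lies at 38% of the stretch of the path in which the bonds change. As for its character, judged by how far the bond changes have come, the transition state is early.

Does the path show any pause between the two closures? Here along the path the bonds change in one stage.

Beyond the top we look again at the same two distances and their bond orders, now on the product side of the saddle point. There, at 51% of the stretch of the path in which the bonds change the electronic energy at B3LYP-D3(BJ)/def2-SVP in the gas phase is 14.5 kcal/mol above the complex of the two partners, with C7-C1 at 2.06 Å (bond order 0.49), O3-C5 at 2.04 Å (0.42).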